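The forecaster thought first of a lone pair on seeing `O=C(c1cc(C(F)(F)F)ccc1)Oc1c(-c2nn(c(c2)-c2ccccc2)CC[N:6](CCC[CH2:1][Br:7])[C@H]2CNCC2)cc(C)cc1>>c1(cc(-c2ccccc2)n(n1)CC[N+:6]1([C@H]2CNCC2)[CH2:1]CCC1)-c1cc(ccc1OC(c1cccc(C(F)(F)F)c1)=O)C.[Br-:7]`: the tertiary amine nitrogen N6 should attack C1 from the back side and expel bromide. The change drawn is a displacement of bromide by an amine of the same chain, which closes a ring. In the reactant N6 bears a chain of four carbons that ends at C1, and C1 bears Br7. The drawn product has a five-membered ring that holds a positively charged nitrogen, with bromide as a separate ion. N6-C1 forms and C1-Br7 breaks.

The forecaster reasoned that two neutral centres would become an ion pair. It argued that the barrier should come mainly from the cost of separating charge. Only the attraction between the ammonium centre and the departing bromide would offset that cost, with perhaps some weak help from the surrounding molecule. Bromide was expected to be a good leaving group, and the nitrogen was expected to be fairly electron-rich. The forecaster judged that the tether should cost little entropy. It also judged that closing a five-membered ring should cost little. Against this, the two other substituents on the nitrogen, one of them branched, were expected to hinder the attack somewhat. The forecaster weighed these factors and named one figure for the barrier. It expected a late transition state because the charge-separated side should lie high in energy. C1-Br7 should be stretched well beyond its normal length. N6-C1 should be fairly short, though clearly longer than a finished ammonium bond.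

The origin of the energies and coordinates is a neural network potential, OrbMol v2. For the energies below, the scale is gas-phase free energy (298 K, 1 atm, low modes treated after Grimme), from the minimum on the reactant side, unless said otherwise. Now to the height of the step. The computation returns a barrier of 21.2 kcal/mol. The blind forecast of 24.0 kcal/mol for the barrier was 2.8 kcal/mol too high. For the step as drawn, the balance comes to a reaction energy of -0.9 kcal/mol, between the path's two minima, with the products together as an ion pair. At this level, the charge-separated side lies lower than the forecaster expected. A single initial conformer stands behind the barrier.

The breaking bond comes next. The reactant shows C1-Br7 of length 1.96 Å at the start of the path. The optimised saddle point has C1-Br7 at 2.55 Å at the saddle. The forecast of 2.50 Å for C1-Br7 was 0.05 Å too short. Here Wiberg bond orders are those of GFN2-xTB. On that scale the calculation places a bond order of 0.53 for C1-Br7 at the saddle. Next to it stands a bond order of 0.34 for N6-C1.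

The new bond remains. The optimised product has N6-C1 measuring 1.54 Å at the product end of the path. The computed saddle point shows N6-C1 measuring 2.03 Å at the transition state. The guess of 2.10 Å for N6-C1 was 0.07 Å too long. The potential was trained to match ωB97M-V/def2-TZVPD.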